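I begin with the groups next to the metal, and this is the step: `[Rh+2:2]<-1<-2<-3<-4(<-[c]5([c-]4([c]3(C)[c]1(C)[c]25C)C)C)([O:1]C(C(C)(C)C)=[O:3])<-[n:6]1ncnc(c1-c1[cH:5]cccc1)C>>[Rh+2:2]<-1<-2<-3<-45(<-[n:6]6ncnc(C)c6-c6cccc[c:5]56)(<-[c-]5(C)[c]4([c]1([c]2([c]53C)C)C)C)<-[O:1]=C([OH:3])C(C)(C)C`

The ligands on Rh2 at the start include pentamethylcyclopentadienyl and pivalate. The pivalate touches Rh2 through O1, and O3 hangs on the same carbon. N6 of the triazine ring sits on Rh2 as well. An aryl ring hangs on the triazine carbon beside N6, and C5 belongs to that aryl ring. A methyl group sits on the triazine carbon next to that link. At the start C5 touches Rh2, though no bond is drawn. What happens here is a carbon-hydrogen cleavage at rhodium in which a bound carboxylate takes the hydrogen. As drawn, Rh2-C5 and H5-O3 form, and C5-H5 breaks. After the step, a five-membered ring holds Rh2, N6 and C5, and the acid stays on Rh2 through O1. Both geometries and energies are those of a neural network potential named OrbMol v2. The whole holds one positive charge overall, with no counterion. The start is the form with one carboxylate arm free, and the cost of reaching it from the chelate is not counted.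

A blind forecaster saw the kind of step, the drawing and a short note on the start, and no number. It took the metal for a cationic, electron-poor centre, with N6 anchoring the substrate, and it read the start as a pre-organised arene contact with O3 waiting near H5. Much of the cost of opening the carboxylate and bringing the aryl ring to the metal had been paid, so it thought the barrier modest. It counted the pivalate a fairly strong base, with its bulky tert-butyl group remote from the changing bonds, and it added a little strain from the triazine methyl, which resisted coplanarity with the aryl ring. It pictured a concerted saddle point, fairly late in metal-carbon bonding, with H5 partly handed to O3. For the end it set a strong metal-aryl bond and an oxygen-hydrogen bond against the lost carbon-hydrogen and metal-carboxylate bonds, then counted the weak hold of the neutral acid and the ring strain, and it settled on slightly uphill.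

Now I open the calculation. OrbMol v2 approximates ωB97M-V/def2-TZVPD, and a small network trained at that level on like steps corrected the electronic energies. I turn to the energies. Gas-phase electronic energy is meant, measured from the starting minimum. The search gives a saddle point 8.1 kcal/mol above the start. One initial conformer underlies the barrier. The forecast of 11.0 kcal/mol for the barrier ended up 2.9 kcal/mol too high. The electronic energies hold no zero-point energy, while a hydrogen moves in this step. The end lies 7.7 kcal/mol below the start. The end then faces a return barrier of 15.8 kcal/mol. On the end minus the start the forecaster gave 1.5 kcal/mol, which is 9.2 kcal/mol too high.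

I go through the geometry atom by atom. What does the metal do? Rh2-C5 measures 2.23 Å in the transition structure, against 2.64 Å before the step and 2.03 Å after the step. On Rh2-C5 at the saddle the forecaster offered 2.17 Å, which is 0.06 Å too short. Where does the hydrogen sit? Before the step C5-H5 is 1.09 Å, at the transition state 1.33 Å. For C5-H5 in the transition state the guess stood at 1.35 Å, 0.02 Å too long. Where does it land? H5-O3 runs from 1.32 Å at the transition state to 0.98 Å after the step. What happens to the hold on the pivalate? Rh2-O1 is 2.04 Å before the step, 2.09 Å at the transition state and 2.16 Å after the step. I check the shape at the top. At the saddle point the angle C5-H5-O3 comes to 163°. The angle O1-Rh2-C5 is 101° at the saddle point. The angle N6-Rh2-C5 is 77° at the saddle point and 78° after the step. The earlier and later steps of the cycle were not computed.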